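In `C[CH2:8][OH:6].COC[N:7]=[C:4](C)C>>C[CH:8]=[O:6].COC[NH:7][CH:4](C)C` the bonds to be made are H8-C4 and H6-N7, and the bonds to be broken are H8-C8 and O6-H6. The step drawn here, read from left to right, is an uncatalysed transfer of two hydrogens from an alcohol to an imine. The alcohol is ethanol, `C[CH2:8][OH:6]`: C8 carries a methyl group, the hydrogen H8, a further hydrogen that bears no label, and the oxygen O6, and O6 carries H6. The imine, `COC[N:7]=[C:4](C)C`, has its double bond between N7 and C4. N7 bears a methoxymethyl group, and C4 bears two methyl groups and no hydrogen. The two hydrogens come from neighbouring atoms, C8 and O6, and go to neighbouring atoms, C4 and N7. C8-O6 rises to a double bond, and C4-N7 drops to a single bond. New in the products are the carbon-oxygen double bond of acetaldehyde, `C[CH:8]=[O:6]`, where C8 now bears a single hydrogen beside its methyl group, and, in the secondary amine `COC[NH:7][CH:4](C)C`, the former H6 on N7 and the former H8 on C4. Barriers from the separated molecules, in electronic energy, in the gas phase, on geometries optimised at B3LYP-D3(BJ)/def2-SVP. -8.2 kcal/mol: by so much this step's barrier moves from B3LYP/def2-SVP, 23.1 kcal/mol, to B3LYP-D3(BJ)/def2-SVP, 14.9 kcal/mol. Over 188 steps of the class, computed alike, that change has a median of -6.4 kcal/mol; its middle eight tenths run from -7.8 kcal/mol to -5.1 kcal/mol: this step lies under the lower end of that span. What carries over to a next step computed alike is the barrier at B3LYP/def2-SVP plus the class's median, with an allowance of 1.4 kcal/mol, as an estimate of the barrier at B3LYP-D3(BJ)/def2-SVP: eight of ten or more of the counted steps lay inside. By themselves this step's two barriers differ by 8.2 kcal/mol; the sum with the median is 16.7 kcal/mol, 1.8 kcal/mol the distance left: outside the allowance. This step is itself among the 188 steps counted. B3LYP-D3(BJ)/def2-SVP puts this step's barrier too low: on the same geometries ωB97M-V/def2-TZVP gives 27.0 kcal/mol.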